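The bonds that have to be made and broken are read from the atom labels of the drawing: `O=[N+]([O-])c1ccc([C:9]#[N+:2][CH2-:6])cc1.C[N:3]=[CH2:5]>>C[N:3]1[CH2:6][N:2]=[C:9](c2ccc([N+](=O)[O-])cc2)[CH2:5]1`. As drawn, from left to right, this step is a 1,3-dipolar cycloaddition of a nitrile ylide to an imine.

C9-C5 is one new bond: it joins the ylide carbon that carries the aromatic ring to the methylene carbon of the imine. C6-N3 is the other new bond: it joins the methylene end of the ylide to the imine nitrogen. The ylide is drawn with a triple bond between C9 and N2, a formal positive charge on N2 and a formal negative charge on C6, which carries two hydrogens. C9 bears a benzene ring, and a nitro group stands on the ring carbon opposite the point of attachment. The imine has a double bond between C5 and N3; C5 carries two hydrogens and N3 a methyl group. C5-N3 drops to a single bond in the product. Between N2 and C9, the triple bond of the ylide becomes a double bond, and the formal charges on N2 and C6 are gone. No bond is lost outright.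

The product is a ring of five atoms, three carbons and two nitrogens. In it, C6 is a methylene carbon between N2 and N3, and C5 is a methylene carbon between C9 and N3. N3 has three single bonds, to the methyl group, C5 and C6. C9 carries no hydrogen: its neighbours are N2, C5 and the aromatic ring.

Barriers are told in electronic energy, at B3LYP-D3(BJ)/def2-SVP; the zero of every barrier is the separated molecules; a solvent model enters by single points alone, on the geometries optimised in the gas phase. This step's barrier stands at 3.0 kcal/mol in the gas phase and at 4.0 kcal/mol in a conductor-like polarizable continuum model of toluene, a shift of +1.0 kcal/mol with the change of medium. In the class as counted, 31 steps, the same change of medium shifts the barrier by +0.9 kcal/mol in the median, and by +0.4 kcal/mol to +1.6 kcal/mol in eight of ten; this step is one of the counted; it lies within that span. If a further step of this class is in question, to get the barrier in the conductor-like model of toluene, add 0.9 kcal/mol to the one in the gas phase, plus or minus 0.7 kcal/mol, the farthest that the span runs from its median; the margin takes up the spread of the shift: how near a continuum model comes to a real solvent is another matter; more than half of the median shift is margin here (0.7 kcal/mol of 0.9 kcal/mol): the direction carries to a further step, the size much less so. With this step's own numbers the rule reads 3.0 kcal/mol plus 0.9 kcal/mol, or 3.9 kcal/mol; in the conductor-like model of toluene the calculation finds 4.0 kcal/mol, a distance of 0.1 kcal/mol, inside the margin; with nothing added the gap would be 1.0 kcal/mol.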